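`COC(=O)C[C:8]#[N+:7][S-:5].c1cc([C:6]#[CH:2])co1>>COC(=O)C[c:8]1[n:7][s:5][cH:2][c:6]1-c1ccoc1`

`Fc1ccccc1[C:8]#[N+:7][S-:5].c1cc([C:6]#[CH:2])co1>>Fc1ccccc1-[c:8]1[n:7][s:5][cH:2][c:6]1-c1ccoc1`

The two reactions drawn here belong to one class: read from left to right, each is a 1,3-dipolar cycloaddition of a nitrile sulfide to an alkyne.

The (methoxycarbonyl)methyl member and the 2-fluorophenyl member share one alkyne partner and one reacting unit. The alkyne carries a furan ring at C6, bonded through a ring carbon that has no bond to the ring oxygen, and its other end, C2, bears a hydrogen. The nitrile sulfide unit is the chain C8, N7, S5, drawn with a C8-N7 triple bond, a formal positive charge on N7 and a formal negative charge on S5. In both members two bonds form, C8-C6 and S5-C2, and the drawing marks none as breaking. The C8-N7 and C6-C2 triple bonds of the reactants appear in the products as ring bonds. The one group that differs sits on C8, an atom that gains a bond. In the (methoxycarbonyl)methyl member it is a methylene carbon bearing a methyl ester. In the 2-fluorophenyl member it is a benzene ring bonded directly to C8, with fluorine on the ring carbon adjacent to that point of attachment. The new ring runs through C8, N7, S5, C2 and C6. Each product holds a five-membered ring in which nitrogen and sulfur are bonded to each other, with the furan ring and the varied group on neighbouring ring carbons.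

No lower barrier is named where the two lie within 1.0 kcal/mol; both kinds of energy are asked on one set of geometries, optimised at B3LYP-D3(BJ)/def2-SVP, with the harmonic frequencies from there; every barrier below is computed at B3LYP-D3(BJ)/def2-SVP in the gas phase; the two barriers have one kind of zero: the separated molecules; 298.15 K and 1 atm, ideal gas, are the conditions of the free energies; at the saddle point the two molecules move as one: of two molecules' translation and rotation only one molecule's is left, and the free energy counts that loss where the electronic energy does not.

The barriers in electronic energy are 4.6 kcal/mol for the (methoxycarbonyl)methyl member and 6.7 kcal/mol for the 2-fluorophenyl member: the (methoxycarbonyl)methyl member has the lower one, by 2.1 kcal/mol.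

In free energy the barrier is 19.4 kcal/mol for the (methoxycarbonyl)methyl member and 20.2 kcal/mol for the 2-fluorophenyl member: the two lie 0.8 kcal/mol apart, too close to call.

Going from electronic energy to free energy, the barrier of the (methoxycarbonyl)methyl member moves by +14.8 kcal/mol, that of the 2-fluorophenyl member by +13.5 kcal/mol; taken as the 2-fluorophenyl member's barrier less the (methoxycarbonyl)methyl member's, the gap is +2.1 kcal/mol in electronic energy and +0.8 kcal/mol in free energy, a move of 1.3 kcal/mol.

With 312 pairs of 247 reactions of this class counted, a single barrier moves by a median of 11.5 kcal/mol, the gap of a pair by a median of 0.4 kcal/mol, signs left aside; eight of ten gaps keep within 1.0 kcal/mol; the order that is called in electronic energy, in 99 pairs, stands in free energy in 73, is turned round in none and is too close to call in 26; the count holds this pair too.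

With a further pair of the class in view, the estimate of the gap in free energy is the gap in electronic energy, to within 1.0 kcal/mol in eight cases of ten; a barrier by itself moves by 11.5 kcal/mol in the median, at least twice as far as a gap (0.4 kcal/mol); the 1.0 kcal/mol comes from the spread of the gaps' moves and holds nothing of the error of the harmonic treatment.

This pair's own move of the gap, 1.3 kcal/mol, lies beyond the 1.0 kcal/mol of eight in ten; the order of the two is called in electronic energy and too close to call in free energy.

How often such an estimate holds was counted on some computed cases of the class; for further cases it may hold less often.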